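The forecaster could see the structures of the two molecules, the bonds that change, the level of theory and the medium, and it knew what it was being asked for: a barrier, the lengths of the forming bonds and the look of the transition state. It could see no number of the calculation. The reaction as drawn is `[CH:1]#[N+:6][CH2-:9].COC(=O)c1ccc([C:8]#[C:3]C)cc1>>COC(=O)c1ccc([C:8]2=[C:3](C)[CH2:9][N:6]=[CH:1]2)cc1`.

The step drawn here, read from left to right, is a 1,3-dipolar cycloaddition of a nitrile ylide to an alkyne.

Partner A is `[CH:1]#[N+:6][CH2-:9]`, which bears C1, N6 and C9, and partner B is `C[C:3]#[C:8]c1ccc(C(=O)OC)cc1`, which bears C3 and C8. Read from the drawing, partner A is a row of three heavy atoms, C1, N6 and C9, with a triple bond from C1 to N6, a formal positive charge on N6 and a formal negative charge on C9. In partner B, C8 carries the benzene ring, whose ester group stands para to the alkyne, and C3 carries the methyl group. Two new bonds form, C1-C8 and C9-C3. The drawn product contains a five-membered ring with one nitrogen in it. C8-C3, a triple bond in partner B, is a double bond in the drawn product, and so is C1-N6, a triple bond in partner A.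

From these structures the forecaster reasoned toward the two forming bonds. The forecaster pictured partner A as a linear dipole with its nucleophilic charge concentrated on C9, probably mistaking the nucleophilic end, which in this nitrile ylide is usually taken to be C1. It reasoned that the ring and its ester group should stabilise negative charge developing on C8. The forecaster concluded that C9 should bond preferentially to the methyl-bearing carbon C3. The forecaster expected C9-C3 to be clearly shorter than C1-C8 at the transition state.

The position of the transition state was the next question for the forecaster. The forecaster judged partner A highly reactive and the step strongly exothermic. It concluded that the transition state should be early, with long forming bonds and a dipole still close to linear.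

For the barrier, the forecaster argued that bending an alkyne should cost more than bending an alkene. It reasoned that the methyl group on C3 should add mild resistance at the carbon under attack. The forecaster assumed that joining two molecules into one should push the free-energy barrier up further.

The calculation can now be taken item by item, and the height of the climb comes at the start. Barriers are counted from the separated molecules; unless something else is named they are given in free energy (low modes after Grimme, 1 atm), in the gas phase, at M06-2X/def2-TZVP//B3LYP-D3(BJ)/def2-SVP. The electronic part of the climb divides into what each partner pays to reach its shape at the saddle point and what the two regain from their contact. The 11.1 kcal/mol of electronic energy to distort partner A, the 8.6 kcal/mol of electronic energy to distort partner B and the electronic interaction energy of -10.8 kcal/mol between them add up to the barrier of 8.9 kcal/mol in electronic energy above the separated molecules at B3LYP-D3(BJ)/def2-SVP in the gas phase. The electronic distortion energy of partner B at B3LYP-D3(BJ)/def2-SVP in the gas phase, 8.6 kcal/mol, is smaller than that of partner A, 11.1 kcal/mol. Turning to free energy, the calculation arrives at a 25.1 kcal/mol barrier in free energy (low modes after Grimme, 1 atm) above the separated molecules at M06-2X/def2-TZVP//B3LYP-D3(BJ)/def2-SVP in the gas phase. The blind forecast of 21.5 kcal/mol for the barrier in free energy (low modes after Grimme, 1 atm) above the separated molecules at M06-2X/def2-TZVP//B3LYP-D3(BJ)/def2-SVP in the gas phase came out 3.6 kcal/mol too low. For the step as a whole the calculation reports a reaction energy of -68.3 kcal/mol in free energy (low modes after Grimme, 1 atm) between the separate, relaxed molecules of the two sides at M06-2X/def2-TZVP//B3LYP-D3(BJ)/def2-SVP in the gas phase.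

The frontier orbitals of the two partners come next. Partner A brings the HOMO of partner A at -5.8 eV at B3LYP-D3(BJ)/def2-SVP, and partner B brings the LUMO of partner B at -1.7 eV at B3LYP-D3(BJ)/def2-SVP. The gap from the HOMO of partner B to the LUMO of partner A at B3LYP-D3(BJ)/def2-SVP, 6.0 eV, is larger than the gap from the HOMO of partner A to the LUMO of partner B at B3LYP-D3(BJ)/def2-SVP, 4.1 eV.

The saddle point itself is the place to look at the two forming bonds, one at a time. The optimised structure has C1-C8 at 2.52 Å at the transition state. The forecast of 2.60 Å for C1-C8 came out 0.08 Å too long, which counts as a hit. The other new bond appears as C9-C3 at 2.37 Å. The forecast of 2.25 Å for C9-C3 came out 0.12 Å too short, which counts as a hit. C9-C3 at the transition state, 2.37 Å, is shorter than C1-C8, 2.52 Å. The closed ring has C1-C8 at 1.48 Å at the product end of the path and C9-C3 at 1.51 Å.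

There remains the question of what the saddle point looks like in terms of bonding. By bond order is meant the Wiberg bond order in the IAO basis, by charge the IAO charge, at B3LYP-D3(BJ)/def2-SVP. The optimised structure carries C1-C8 with a bond order of 0.18 at the transition state and C9-C3 with a bond order of 0.24. The bond order of C9-C3 at the transition state, 0.24, is larger than that of C1-C8, 0.18. The bonds already present in the partners appear at this point as C8-C3 with a bond order of 2.51 at the transition state and N6-C9 with a bond order of 1.44. The path has a single stage. C1-C8 has made 16% of its change in bond order at the transition state, and C9-C3 has made 23% of its change in bond order. On average the two forming bonds stand at 20% of their change in bond order. The blind forecast that the transition state would be early holds: the saddle point is early.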